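Notes to self on the allyl aryl ether step, `CSc1c[c:3]([O:8][CH2:5][CH:1]=[CH2:7])[cH:10][cH:4][cH:9]1>>CSC1=C[C:3](=[O:8])[C@H:10]([CH2:7][CH:1]=[CH2:5])[CH:4]=[CH:9]1`. Start with what sits where. In `CSc1c[c:3]([O:8][CH2:5][CH:1]=[CH2:7])[cH:10][cH:4][cH:9]1` the ring carbon C3 carries the ether oxygen O8, and O8 carries the allyl chain in the sequence C5, C1, C7, with C7 as the terminal methylene end. C10 is the ring carbon next to C3 and bears a hydrogen. C4 and C9 continue round the ring from C10. The methylthio group sits further round the ring, on a carbon that has no label, so it is a spectator on the drawing.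

What must happen to reach `CSC1=C[C:3](=[O:8])[C@H:10]([CH2:7][CH:1]=[CH2:5])[CH:4]=[CH:9]1`? C10-C7 forms and O8-C5 breaks. C3-O8 rises to a double bond, and so does C5-C1. C1-C7 drops to a single bond. The allyl chain ends up attached by its other end, and C10 becomes a tetrahedral carbon that still holds its hydrogen, next to a ketone carbon.

At the saddle point, six of the eight labelled atoms form a ring, in a boat shape, and a bond that changes lies outside that ring. The saddle point and the minima on both sides were optimised at B3LYP-D3(BJ)/def2-SVP; every other level is a single point on those structures.

Open questions for later use: how high is the barrier, and what does each change of level do to it?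

Convention before any energy: unless something else is named, an energy here is an electronic energy at B3LYP-D3(BJ)/def2-SVP in the gas phase, and a barrier is counted from the reactant at its lowest located minimum.

Shifts come next, one level at a time. Set against B3LYP-D3(BJ)/def2-SVP, M06-2X/6-31G(d)//B3LYP-D3(BJ)/def2-SVP raises the barrier, counted from the reactant at its lowest located minimum, by 9.3 kcal/mol, both in electronic energy in the gas phase. Set against B3LYP-D3(BJ)/def2-SVP, PBE0-D3(BJ)/def2-TZVP//B3LYP-D3(BJ)/def2-SVP raises the barrier, counted from the reactant at its lowest located minimum, by 1.8 kcal/mol, both in electronic energy in the gas phase. Set against B3LYP-D3(BJ)/def2-SVP, ωB97M-V/def2-TZVP//B3LYP-D3(BJ)/def2-SVP raises the barrier, counted from the reactant at its lowest located minimum, by 7.1 kcal/mol, both in electronic energy in the gas phase.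

Now the barriers themselves, same order of levels: with the saddle point and the minima on both sides kept as optimised at B3LYP-D3(BJ)/def2-SVP, the barrier in electronic energy above the reactant at its lowest located minimum in the gas phase comes to 36.5 kcal/mol at B3LYP-D3(BJ)/def2-SVP, 45.8 kcal/mol at M06-2X/6-31G(d), 38.3 kcal/mol at PBE0-D3(BJ)/def2-TZVP and 43.6 kcal/mol at ωB97M-V/def2-TZVP.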